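Student: In the elimination from `C[Se@](=O)CCC#N`, how do I work out what moves, and what it costs?

Tutor: Start with the drawing, `C[Se@:3](=[O:1])[CH2:6][CH2:9]C#N>>C[Se:3][OH:1].N#C[CH:9]=[CH2:6]`. Se3 carries a methyl group, the oxygen O1 and the methylene carbon C6. C6 is joined to C9, and C9 bears both the cyano group and the hydrogen H9. The products are `C[Se:3][OH:1]` and `[CH2:6]=[CH:9]C#N`. Compare the two sides bond by bond: H9-O1 forms, H9-C9 breaks, C6-Se3 breaks, Se3-O1 drops to a single bond, and C9-C6 rises to a double bond. The atoms O1, Se3, C6, C9 and H9 close a ring of five atoms, so the oxygen can take the hydrogen within the same molecule; the methyl group takes no part.

What would one expect from the structures alone? A forecaster who saw only these singled out the cyano group on C9. It reasoned that this group should make H9 more acidic than a plain alkyl hydrogen and should steady negative charge gathering on C9. It therefore expected the hydrogen to be pulled toward oxygen at the saddle point, with a stretched bond to carbon and a bond to oxygen still longer than its final value. It also expected the breaking bond to have given up more bond order than the forming one had acquired. On the cost, it thought that eliminations of this kind are intrinsically easy and that the cyano group should ease this one further.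

Now the transition state itself. The calculation places H9-O1 at 1.23 Å and H9-C9 at 1.40 Å and C6-Se3 at 2.26 Å at the transition state. On the bond to oxygen, the forecast of 1.25 Å for H9-O1 came out 0.02 Å too long, which counts as a hit. On the bond to carbon, the forecast of 1.38 Å for H9-C9 came out 0.02 Å too short, which counts as a hit.

How much has each bond changed there? One convention is needed: by bond order is meant the Wiberg bond order in the IAO basis, by charge the IAO charge, at B3LYP-D3(BJ)/def2-SVP. For the hydrogen's two bonds, the bond order of H9-O1 at the transition state, 0.46, and that of H9-C9, 0.42, are about the same. On which of them has gone further, the blind forecast that H9-C9 would be further along than H9-O1 at the transition state does not hold: at the transition state H9-C9 and H9-O1 are about equally far along. Over the whole course, along the path H9-C9 and H9-O1 change together. The selenium end is a different matter, and at the transition state H9-C9 is further along than C6-Se3.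

Where between the two sides does the saddle point lie? At this level of theory the transition state is central, and the path has a single stage.

Only now the energy, with its convention: unless something else is named, an energy here is an electronic energy at M06-2X/def2-TZVP on geometries from B3LYP-D3(BJ)/def2-SVP in the gas phase, and a barrier is counted from the reactant at its lowest located minimum. The climb to the five-membered ring comes out as a barrier of 18.0 kcal/mol, and the step ends with a reaction energy of 2.1 kcal/mol between the separate, relaxed molecules of the two sides at M06-2X/def2-TZVP. As for the height, the blind forecast of 15.0 kcal/mol for the barrier at M06-2X/def2-TZVP came out 3.0 kcal/mol too low.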